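Start with the drawing on the board: `n1c2c(n([C@@H]3S[C@@]([C:1]#[CH:7])([C@@H](O)C3)CO)c1)ncnc2N.[N:9](=[N+:6]=[N-:3])C1CCCCC1>>O[C@H]1C[C@H](n2c3c(nc2)c(ncn3)N)S[C@]1([c:1]1[n:3][n:6][n:9](C2CCCCC2)[cH:7]1)CO`. What do you see on the left? The substrate carries a terminal triple bond between C1 and C7; C7 bears the hydrogen, and C1 is attached to a ring carbon that also holds sulfur and a hydroxymethyl group. Beside it stands the cyclohexyl azide, whose chain of three nitrogens runs N9, N6, N3, with N9 on the cyclohexyl ring. On the right, C7-N9 and C1-N3 are new bonds, so two bonds form and a new ring closes through C1, C7, N9, N6 and N3.

This is a cycloaddition of an azide to a terminal alkyne that gives the 1,4-triazole.

Now put yourself in the place of somebody with only this drawing. The forecaster had the structures, the changing bonds, the method and the questions, and no number. How high should the barrier be? The forecaster reasoned that no strong electron-withdrawing group activated the alkyne. It judged that the neighbouring quaternary carbon would withdraw only weakly. The barrier should therefore resemble that of simple alkyl azides with simple terminal alkynes. The forecaster expected the azide to bend strongly and the alkyne to distort as well. Dispersion contact between the two partners should lower the barrier slightly in the gas phase, and the quaternary centre should push the other way.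

And how should the two new bonds compare at the transition state? The forecaster reasoned that the terminal carbon C7 could approach N9 closely. C1 should be held off by its quaternary substituent, and the terminal azide nitrogen should be the less advanced partner. The forecaster concluded that C7-N9 would be the shorter forming bond and that C1-N3 would be the longer one.

Now for the calculation.

Both geometries and energies come from the neural network potential OrbMol v2. The potential was trained to match ωB97M-V/def2-TZVPD. A small network taught on similar steps at the potential's target DFT level corrected both geometries and energies.

Throughout, numbers mean gas-phase electronic energy, measured from the separate molecules.

So how high is the step? You get an 18.0 kcal/mol barrier. The blind guess of 18.0 kcal/mol for the barrier came out right to the printed digit. The barrier comes from a single starting conformer.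

Set the two sides of the drawing next to each other and you have a -77.5 kcal/mol reaction energy between the isolated, relaxed molecules of the two sides.

What does the transition state itself look like? Here charges and Wiberg bond orders were taken from GFN2-xTB. On the alkyne side the structure has a bond order of 2.58 for C7-C1 at the saddle. On the azide side it has a bond order of 1.51 for N9-N6 and a bond order of 2.04 for N6-N3. The forming bonds show a bond order of 0.25 for C7-N9 and a bond order of 0.25 for C1-N3.

Now the distances. In the product you find C7-N9 measuring 1.35 Å at the end of the path and C1-N3 at 1.36 Å at the product end. And at the saddle point? The optimised structure has a C7-N9 distance of 2.14 Å at the saddle point. The guess of 2.13 Å for C7-N9 came out 0.01 Å too short. The other forming bond appears as C1-N3 at 2.17 Å at the saddle. The guess of 2.24 Å for C1-N3 lay 0.07 Å too long.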